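The forecaster thought of a dipolar cycloaddition the moment it saw the nitrile oxide and the alkene. Labels for later: partner A is `[O-:9][N+:3]#[C:2]c1ccc(F)cc1`, which bears C2, N3 and O9, and partner B is `[CH2:8]=[C:7](C)C(F)(F)F`, which bears C7 and C8. In the drawn product C2-C8 and O9-C7 are the new bonds, and a five-membered ring runs through C7, O9, N3, C2 and C8. C7 carries a methyl group and a trifluoromethyl group, C8 is a bare methylene end, and C2 carries the fluorinated aryl ring.

The forecaster reasoned that the trifluoromethyl group would pull electron density out of the alkene. It reasoned that C8 would then be the exposed, electrophilic end. The carbon end of the dipole should go there, and the oxygen end should close onto the substituted carbon C7. The forecaster argued that both the electronic bias and the substituents at C7 would make the two bonds grow unevenly. The carbon-carbon bond should be well along at the saddle point, and the carbon-oxygen bond should still be considerably longer. The forecaster concluded that the transition state would sit early, since both forming bonds should stay far from their final lengths and the two pi systems should stay largely intact. For the height of the climb, the aryl group on C2 should slightly dampen the dipole, and the trifluoromethyl group should add a cost at C7. It assumed that counting from the complex would add to the barrier over the separated molecules.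

Now the calculation. Start with the kind of path: along the path the bonds change in one stage. The saddle point has a single imaginary frequency of 378i cm-1. Between the two new bonds, C2-C8 makes up 66% of the stretching of the two forming bonds in the imaginary mode, and O9-C7 makes up 34% of the stretching of the two forming bonds in the imaginary mode.

How far apart are the reacting ends at that point? The optimised structure has C2-C8 at 2.21 Å at the transition state; the forecast of 2.15 Å for C2-C8 came out 0.06 Å too short, which counts as a hit. On the other side of the ring, the computed structure has O9-C7 at 2.36 Å; the forecast of 2.55 Å for O9-C7 came out 0.19 Å too long. For scale, the finished ring has C2-C8 at 1.51 Å at the product end of the path and O9-C7 at 1.45 Å.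

Lengths alone leave out the electrons, so bond orders come next. One convention to keep in mind here: bond orders are Wiberg bond orders in the IAO basis and charges are IAO charges, at B3LYP-D3(BJ)/def2-SVP. The new bonds carry a bond order of 0.30 for C2-C8 at the transition state and a bond order of 0.19 for O9-C7. The bonds already drawn in the partners carry a bond order of 2.06 for C2-N3, a bond order of 1.63 for C8-C7 and a bond order of 1.42 for O9-N3. Measured against the whole change, C2-C8 has made 30% of its change in bond order, and O9-C7 has made 21% of its change in bond order. Putting the two on one scale, on average the two forming bonds stand at 25% of their change in bond order, and the step has a synchronicity of 0.82 at the transition state. The blind forecast that the transition state would be early holds: the transition state is early.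

Energies now, with one convention for all of them: unless something else is named, an energy here is an electronic energy at ωB97M-V/def2-TZVP on geometries from B3LYP-D3(BJ)/def2-SVP in the gas phase, and a barrier is counted from the complex of the two partners.

What about the frontier orbitals? Partner A has the HOMO of partner A at -6.5 eV at B3LYP-D3(BJ)/def2-SVP and the LUMO of partner A at -1.6 eV at B3LYP-D3(BJ)/def2-SVP. Partner B has the HOMO of partner B at -7.8 eV at B3LYP-D3(BJ)/def2-SVP and the LUMO of partner B at -0.6 eV at B3LYP-D3(BJ)/def2-SVP. Pairing them across the two molecules, the gap from the HOMO of partner B to the LUMO of partner A at B3LYP-D3(BJ)/def2-SVP, 6.3 eV, is larger than the gap from the HOMO of partner A to the LUMO of partner B at B3LYP-D3(BJ)/def2-SVP, 6.0 eV.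

Next, what each partner pays to reach the geometry of the saddle point. Here the electronic distortion energy of partner A at B3LYP-D3(BJ)/def2-SVP in the gas phase, 17.0 kcal/mol, is larger than that of partner B, 5.4 kcal/mol. Set against that cost stands an electronic interaction energy of -14.4 kcal/mol between the two distorted partners at the transition state at B3LYP-D3(BJ)/def2-SVP in the gas phase.

Across the whole step, from one end of the path to the other, the calculation has a reaction energy of -46.5 kcal/mol in electronic energy between the minima at the two ends of the path at ωB97M-V/def2-TZVP//B3LYP-D3(BJ)/def2-SVP in the gas phase.

Last comes the height of the climb. From the separated molecules there is a barrier in electronic energy above the separated molecules at B3LYP-D3(BJ)/def2-SVP in the gas phase that comes to 7.9 kcal/mol. From the complex of the two partners there is a barrier in electronic energy above the complex of the two partners at ωB97M-V/def2-TZVP//B3LYP-D3(BJ)/def2-SVP in the gas phase that comes to 18.2 kcal/mol. The blind forecast of 15.0 kcal/mol for the barrier in electronic energy above the complex of the two partners at ωB97M-V/def2-TZVP//B3LYP-D3(BJ)/def2-SVP in the gas phase came out 3.2 kcal/mol too low.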